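What a forecaster could see in this case was a pair of structures, the bonds that change, the level and the medium. What it could not see was any number from the calculation: no energy, no length, no bond order. The reaction as drawn is `COC(=O)[N:2]=[N+:3]=[N-:8].COC(=O)C[C:4]#[CH:1]>>COC(=O)C[c:4]1[n:8][n:3][n:2](C(=O)OC)[cH:1]1`. The step drawn here, read from left to right, is a 1,3-dipolar cycloaddition of an azide to an alkyne. Partner A is `COC(=O)[N:2]=[N+:3]=[N-:8]`, which bears N2, N3 and N8, and partner B is `[CH:1]#[C:4]CC(=O)OC`, which bears C1 and C4. In partner A, N2 bears the ester group, N3 is the middle atom of the azide chain and N8 is its terminal atom. In partner B, C1 is the terminal carbon of the triple bond and C4 carries the methylene group, which is joined to the other ester group. Two bonds form, N2-C1 and N8-C4. The product drawn on the right is a five-membered ring bearing both ester groups.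

The forecaster reasoned that the ester group on N2 should lower the empty orbital of the azide. It reasoned that the filled orbital of the alkyne would then donate into the azide. The forecaster thought the methylene would insulate the ester group of partner B, and it expected the larger lobe of the filled orbital at C1. It therefore expected N2-C1 to be the shorter forming bond at the transition state, and it expected N8-C4 to be somewhat longer. The forecaster expected the ester group on the azide to ease the barrier somewhat, and it guessed a single value with zero-point energy included. The forecaster pictured forming bonds that would still be long and partners that would be only modestly distorted. It concluded that the transition state would be central.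

The opening question is the geometry of the saddle point. The optimised structure has N2-C1 at 2.20 Å at the transition state. The forecast of 2.18 Å for N2-C1 is 0.02 Å shorter than the calculated value and counts as a hit. The other forming bond appears as N8-C4 at 2.19 Å. The forecast of 2.32 Å for N8-C4 is 0.13 Å longer than the calculated value and counts as a hit. For comparison, the path ends with N2-C1 at 1.37 Å at the product end of the path and N8-C4 at 1.38 Å.

How far have the bonds come at this point? Bond orders are Wiberg bond orders in the IAO basis and charges are IAO charges, at B3LYP-D3(BJ)/def2-SVP. The saddle point carries an N2-C1 bond order of 0.26 at the transition state and an N8-C4 bond order of 0.29. Within the azide chain and the triple bond, the same structure has an N3-N8 bond order of 2.17 and a C1-C4 bond order of 2.54. N2-C1 has made 22% of its change in bond order, and N8-C4 has made 23% of its change in bond order. The calculation also gives a synchronicity of 0.98 at the transition state. Along the path the bonds change in one stage. The blind forecast that the transition state would be central does not hold: the saddle point is early.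

What remains is the energy. Unless something else is named, an energy here is an electronic energy with zero-point energy at ωB97M-V/def2-TZVP on geometries from B3LYP-D3(BJ)/def2-SVP in the gas phase and a barrier is counted from the separated molecules. The cost of reaching the saddle point can be divided between the two partners. The electronic distortion energy of partner B at B3LYP-D3(BJ)/def2-SVP in the gas phase, 7.3 kcal/mol, is smaller than that of partner A, 20.1 kcal/mol. Between the two partners the calculation finds an electronic interaction energy of -13.4 kcal/mol between the two distorted partners at the transition state at B3LYP-D3(BJ)/def2-SVP in the gas phase. The whole step comes out with a reaction energy that comes to -65.1 kcal/mol between the separate, relaxed molecules of the two sides, in electronic energy with zero-point energy at ωB97M-V/def2-TZVP//B3LYP-D3(BJ)/def2-SVP in the gas phase. Two values describe the climb. The first is a barrier of 13.9 kcal/mol above the separated molecules, in electronic energy at B3LYP-D3(BJ)/def2-SVP in the gas phase. The second is a barrier of 21.3 kcal/mol above the separated molecules, in electronic energy with zero-point energy at ωB97M-V/def2-TZVP//B3LYP-D3(BJ)/def2-SVP in the gas phase. The blind forecast of 24.0 kcal/mol for the barrier in electronic energy with zero-point energy above the separated molecules at ωB97M-V/def2-TZVP//B3LYP-D3(BJ)/def2-SVP in the gas phase lies 2.7 kcal/mol over the calculated value.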